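`CO[C:7]1=[CH:10][C@@:2]2(C)[CH:11]=[CH:5][C@@H:3]1[C:6](=O)[O:8]2`

C3-C6 and C2-O8: what has to happen to these two bonds, and does anything have to be made? Take the reaction as drawn: `CO[C:7]1=[CH:10][C@@:2]2(C)[CH:11]=[CH:5][C@@H:3]1[C:6](=O)[O:8]2>>CO[c:7]1[cH:3][cH:5][cH:11][c:2](C)[cH:10]1.O=[C:6]=[O:8]`. The step drawn here, read from left to right, is a retro-Diels-Alder loss of carbon dioxide from the bicyclic adduct of a 2-pyrone and an alkyne.

Look at the reactant. You have two bridgeheads, C2 and C3, and three two-atom bridges join them: C10 and C7, C11 and C5, O8 and C6. C2 carries a methyl group and no hydrogen. C3 carries one hydrogen. C7 carries a methoxy group, and C6 a carbonyl oxygen. Which bonds are gone on the product side? C3-C6 and C2-O8 both break, and the O8-C6 bridge is cut from both bridgeheads. Which bonds are new? Between atoms that were apart, none. O8-C6 rises to a double bond, and that bridge leaves as carbon dioxide, `O=C=O`. The other two bridges and the bridgeheads make up a six-membered ring. In the reactant its double bonds are C7-C10 and C5-C11. In the other product, `CO[c:7]1[cH:3][cH:5][cH:11][c:2](C)[cH:10]1`, it is a benzene ring, and C3-C5, C3-C7, C11-C2 and C2-C10 gain double-bond character. On that ring the methoxy group on C7 and the methyl group on C2 stand with C10 between them.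

Both levels are run on one set of geometries, from B3LYP-D3(BJ)/def2-SVP; a reaction energy is the difference between the separate, relaxed molecules of the two sides; all energies are electronic energies in the gas phase. The reaction energy of this step is -43.9 kcal/mol at B3LYP-D3(BJ)/def2-SVP, -48.9 kcal/mol at B3LYP-D3(BJ)/def2-TZVP; that is a shift of -5.0 kcal/mol. Over 367 counted steps of this class, the same change of level shifts the reaction energy by -5.2 kcal/mol in the median, by -6.1 kcal/mol to -4.8 kcal/mol in eight of ten; this step, one of those counted, lies inside that span. For a further step of this class, the class's rule gives that step's reaction energy at B3LYP-D3(BJ)/def2-TZVP as the one at B3LYP-D3(BJ)/def2-SVP less 5.2 kcal/mol, with a margin of 0.9 kcal/mol (how far that span reaches from its median); that margin is on the change of level alone. On this step: -43.9 kcal/mol less 5.2 kcal/mol gives -49.1 kcal/mol; the calculation at B3LYP-D3(BJ)/def2-TZVP has -48.9 kcal/mol; the difference, 0.2 kcal/mol, is inside the margin. B3LYP-D3(BJ)/def2-TZVP puts this step's reaction energy too low: on the same geometries ωB97M-V/def2-TZVP gives -39.2 kcal/mol.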